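For the step `C1CC12C[O:6][CH2:8]2>>C1CC12C[O+:6]=[C-:8]2.[H][H]`, which bonds change between which atoms, and what barrier does the step carry?

C8 is a ring methylene carbon: it bears H8a and H8b, and its two further bonds run to O6 and to a quaternary spiro carbon. O6 bears no hydrogen, and its second bond runs to another methylene carbon, which is joined to the same spiro carbon. The steps of its class are taken from two public data sets and computed anew: those in which the same pattern of bonds between the same elements forms, breaks and changes in order.

The reactant `C1CC12C[O:6][CH2:8]2` is a neutral spiro ether with two rings that share the spiro carbon. One is a four-membered ring of O6, C8, the spiro carbon and the second methylene carbon. The other is a three-membered ring of carbon atoms, completed by two further methylene groups. Neither ring carries a substituent. In this step two bonds break, C8-H8a and C8-H8b, and one bond forms, H8a-H8b, so both hydrogens leave C8 as the molecule `[H][H]`. No new atom joins C8 in their place. C8-O6 rises to a double bond. The three-membered ring and the remaining ring bonds stand on neither side of the list of changes. At the saddle point, three of the four named atoms form a ring, and a bond that changes lies outside it. The other product, `[C-:8]1=[O+:6]CC12CC2`, keeps both rings of the reactant; what is new in it is the double bond within the four-membered ring, with C8 bearing no hydrogen and a formal negative charge, and O6 bearing a formal positive charge.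

Electronic energies in the gas phase, barriers from the minimum at the reactant end of the path; both levels on geometries from B3LYP-D3(BJ)/def2-SVP. At B3LYP/def2-SVP this step's barrier is 86.0 kcal/mol, at B3LYP-D3(BJ)/def2-SVP 85.4 kcal/mol: a move by -0.6 kcal/mol. Among the 75 steps of its class computed alike the median move is -0.7 kcal/mol; between -0.9 kcal/mol and -0.5 kcal/mol lie eight of ten: this step lies inside that span. In eight of ten or more of these steps the class's median, added to the barrier at B3LYP/def2-SVP, gave the barrier at B3LYP-D3(BJ)/def2-SVP to within 0.2 kcal/mol: on a next step of the class computed alike allow for that much. For this step too the sum came within the allowance: 85.3 kcal/mol, 0.1 kcal/mol from its barrier at B3LYP-D3(BJ)/def2-SVP; with nothing added the two barriers lie 0.6 kcal/mol apart; this step is itself among the 75 steps counted.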